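In `C/[N:5]=[CH:9]/[CH:7]=[CH:6]\[O:1][SiH:8](C)C>>C[N:5](/[CH:9]=[CH:7]\[CH:6]=[O:1])[SiH:8](C)C`, the bond to be made is N5-Si8 and the bond to be broken is O1-Si8. As drawn, from left to right, this step is a 1,5-shift of a silyl group from oxygen to nitrogen. The reactant `C/[N:5]=[CH:9]/[CH:7]=[CH:6]\[O:1][SiH:8](C)C` is an open chain running from N5 through C9, C7 and C6 to O1, with double bonds drawn at N5-C9 and C7-C6 and a single bond at C9-C7. N5 is an imine nitrogen and bears a methyl group; C9, C7 and C6 each bear one hydrogen. O1 is the oxygen of a silyl enol ether and is bonded to Si8, which carries one hydrogen and two methyl groups. N5-C9 drops to a single bond, C9-C7 rises to a double bond, C7-C6 drops to a single bond, and C6-O1 rises to a double bond. In the product `C[N:5](/[CH:9]=[CH:7]\[CH:6]=[O:1])[SiH:8](C)C`, C6 is an aldehyde carbon, and N5 now bears Si8, the methyl group and C9. Electronic energies in the gas phase, barriers from the reactant at its lowest located minimum; both levels on geometries from B3LYP-D3(BJ)/def2-SVP. 4.7 kcal/mol at B3LYP/def2-SVP, 3.6 kcal/mol at B3LYP-D3(BJ)/def2-SVP: this step's barrier moves by -1.1 kcal/mol between the two. In its class, 64 steps computed alike, the same change comes to -1.5 kcal/mol in the median and to between -4.2 kcal/mol and -0.7 kcal/mol in eight of ten: this step lies inside that span. The class's median move, -1.5 kcal/mol, is smaller than the allowance, so it is the allowance that counts; take the barrier at B3LYP/def2-SVP of a next step computed alike and add the median of its class; the barrier at B3LYP-D3(BJ)/def2-SVP should lie within 2.7 kcal/mol of that: in the class itself that held for eight of ten or more of the steps. Taken as it is, this step's barrier at B3LYP/def2-SVP misses the one at B3LYP-D3(BJ)/def2-SVP by 1.1 kcal/mol; the class's median added gives a sum of 3.2 kcal/mol, 0.4 kcal/mol away: within the allowance. This step belongs to the 64 steps counted.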